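`CC(=O)[C:8]#[N+:6][O-:3].C[CH:1]=[S:9]`

Five atoms make up the ring in which the bonds change here, C8, N6, O3, C1 and S9, in this reaction: `CC(=O)[C:8]#[N+:6][O-:3].C[CH:1]=[S:9]>>CC(=O)[C:8]1=[N:6][O:3][C@@H:1](C)[S:9]1`. As drawn, from left to right, this step is a 1,3-dipolar cycloaddition of a nitrile oxide to a thiocarbonyl group. Partner A is `CC(=O)[C:8]#[N+:6][O-:3]`, which bears O3, N6 and C8, and partner B is `C[CH:1]=[S:9]`, which bears C1 and S9. An acetyl group stands on C8 and a methyl group on C1, right at the two reacting carbons. Reading the drawing, S9 has to bond to C8 and O3 to C1, so two bonds form, C8-S9 and O3-C1. S9-C1 drops to a single bond, and C8-N6 goes from triple to double. That leaves three things open: how far have the new bonds got at the transition state, which partner gives electrons, and what does the climb cost?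

Start with the distances. The optimised structure has C8-S9 at 2.46 Å and O3-C1 at 2.33 Å at the transition state. In the product the same contacts are C8-S9 at 1.78 Å at the product end of the path and O3-C1 at 1.44 Å. For a percentage, turn to bond orders: by bond order is meant the Wiberg bond order in the IAO basis, by charge the IAO charge, at B3LYP-D3(BJ)/def2-SVP. C8-S9 has covered 26% of the way to its product bond order at the transition state, and O3-C1 has covered 22% of the way to its product bond order. The two forming bonds have made 24% of their change in bond order on average, and this is an early transition state. What about the bonds the partners brought with them? They stand at a bond order of 2.10 for C8-N6 at the transition state, a bond order of 1.64 for S9-C1 and a bond order of 1.45 for N6-O3. Is there a stop on the way to the ring? In the calculation, the path runs in one stage.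

Which partner gives electrons? Comparing the orbitals of the two molecules, the gap from the HOMO of partner A to the LUMO of partner B at B3LYP-D3(BJ)/def2-SVP, 5.5 eV, is larger than the gap from the HOMO of partner B to the LUMO of partner A at B3LYP-D3(BJ)/def2-SVP, 3.7 eV. The charge count at the saddle point shows a net charge of 0.02 e on partner A at the transition state and a net charge of -0.02 e on partner B at the transition state.

What does it cost to bend each partner into shape? What follows is electronic energy at ωB97M-V/def2-TZVP on geometries from B3LYP-D3(BJ)/def2-SVP in the gas phase wherever nothing else is named, with each barrier counted from the complex of the two partners. The electronic distortion energy of partner B at B3LYP-D3(BJ)/def2-SVP in the gas phase, 2.0 kcal/mol, is smaller than that of partner A, 12.1 kcal/mol. Set against that cost stands an electronic interaction energy of -15.4 kcal/mol between the two distorted partners at the transition state at B3LYP-D3(BJ)/def2-SVP in the gas phase. How high is the climb, then? The calculation puts the step at a barrier in electronic energy above the complex of the two partners at ωB97M-V/def2-TZVP//B3LYP-D3(BJ)/def2-SVP in the gas phase that comes to 8.2 kcal/mol. And where does the step end? It closes the ring with a reaction energy in electronic energy between the minima at the two ends of the path at ωB97M-V/def2-TZVP//B3LYP-D3(BJ)/def2-SVP in the gas phase that comes to -41.3 kcal/mol.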